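`Br[C:7]([CH:8]=[CH2:3])=[CH2:4].C1CC([CH:5]=[O:1])C1`

What does exchanging the bromo group on C7 for a methylsulfonyl group do to the barrier and the transition state of this ring closure between a diene and an aldehyde?

The bromo member is drawn as `Br[C:7]([CH:8]=[CH2:3])=[CH2:4].C1CC([CH:5]=[O:1])C1>>Br[C:7]1=[CH:8][CH2:3][C@H:5](C2CCC2)[O:1][CH2:4]1`. The methylsulfonyl member starts from the diene `[CH2:3]=[CH:8][C:7](=[CH2:4])S(C)(=O)=O` in place of `[CH2:3]=[CH:8][C:7](=[CH2:4])Br`, and the aldehyde `[O:1]=[CH:5]C1CCC1` is common to both. The aldehyde carries its cyclobutyl group on C5, a reacting atom. The varied group sits on C7, an inner carbon of the diene that gains no new bond. C7 is bonded directly to the terminus C4, and C8 stands between C7 and the other terminus C3. Two bonds form: C3-C5 and C4-O1. So the varied group stands next to a reacting atom. The products `BrC1=CC[C@H](C2CCC2)OC1` and `CS(=O)(=O)C1=CC[C@@H](C2CCC2)OC1` each hold a new ring of six atoms.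

From the structures the forecaster reasoned that the diene would push electron density into the carbonyl carbon C5. It reasoned that a richer diene would have a lower barrier and that a drained diene would have a higher one. The forecaster judged that the bromo group would leave C3 reasonably nucleophilic. The forecaster argued that the methylsulfonyl group would drain the whole diene and weaken the donation from C3 into C5. It thought that the oxygen O1 would be too poor a donor to make up for that loss at C4. The forecaster concluded that the bromo member would have the lower barrier, and it guessed a definite size for the gap.

Unless something else is named, barriers are counted from the separated molecules and given in electronic energy, in the gas phase, at ωB97M-V/def2-TZVP//B3LYP-D3(BJ)/def2-SVP. The members are compared by their exo transition states, and the endo ones are left out. The blind forecast that the bromo member would have the lower barrier does not hold: the barrier in electronic energy above the separated molecules at ωB97M-V/def2-TZVP//B3LYP-D3(BJ)/def2-SVP in the gas phase for the methylsulfonyl member, 21.5 kcal/mol, is lower than that for the bromo member, 27.2 kcal/mol. On the size of the gap between the members, the blind forecast of 3.0 kcal/mol for the gap by which the bromo member would lie below the other, both barriers taken in electronic energy above the separated molecules at ωB97M-V/def2-TZVP//B3LYP-D3(BJ)/def2-SVP in the gas phase, came out 8.7 kcal/mol too large. From one member to the other, the barrier in electronic energy above the separated molecules at ωB97M-V/def2-TZVP//B3LYP-D3(BJ)/def2-SVP in the gas phase of the methylsulfonyl member lies 5.7 kcal/mol below that of the bromo member.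

Now each transition state. By bond order is meant the Wiberg bond order in the IAO basis, by charge the IAO charge, at B3LYP-D3(BJ)/def2-SVP. The bond to ask about is C4-O1, which closes on C4, the neighbour of C7. Here C4-O1 at the transition state of the methylsulfonyl member, 1.94 Å, is shorter than that bond at the transition state of the bromo member, 1.98 Å. The other new bond, C3-C5, closes at the other end of the diene. There, C3-C5 at the transition state of the methylsulfonyl member, 2.15 Å, is longer than that bond at the transition state of the bromo member, 2.10 Å. For the atom beside C7, the charge on C4 at the transition state of the methylsulfonyl member, -0.10 e, is more positive than that at the transition state of the bromo member, -0.13 e. Around the rest of the reacting atoms, the two members are about the same in the charge on C3, the charge on C5 and the charge on O1, all at the transition state.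

How evenly do the two new bonds change in each member? C3-C5 and C4-O1 are about equally far along at the transition state of the bromo member, and C4-O1 and C3-C5 are about equally far along at the transition state of the methylsulfonyl member. On the position of the saddle point along the path, the transition state is central in both members.

Where does each member end? The reaction energy in electronic energy between the separate, relaxed molecules of the two sides at ωB97M-V/def2-TZVP//B3LYP-D3(BJ)/def2-SVP in the gas phase for the methylsulfonyl member, -30.7 kcal/mol, is lower than that for the bromo member, -29.3 kcal/mol. Finally, the barrier in electronic energy above the separated molecules at B3LYP-D3(BJ)/def2-SVP in the gas phase for the methylsulfonyl member, 16.8 kcal/mol, is lower than that for the bromo member, 22.1 kcal/mol.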